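`C/[N:4]=[C:6](\c1ccc(OC(F)(F)F)cc1)[N:2]=[N+:9]=[N-:5]`

Start with the left-hand structure and look at what sits on the atoms that matter. N4 carries a methyl group. C6 carries a phenyl ring with a trifluoromethoxy group at its para position, and N2 starts the azide chain, which runs through N9 to N5. Here is the step as drawn: `C/[N:4]=[C:6](\c1ccc(OC(F)(F)F)cc1)[N:2]=[N+:9]=[N-:5]>>C[n:4]1[c:6](-c2ccc(OC(F)(F)F)cc2)[n:2][n:9][n:5]1`.

As drawn, from left to right, this step is an azide-tetrazole ring closure.

Compare the two sides and you find one new bond, N4-N5. The product as drawn carries a five-membered ring.

What would you expect from the structures alone? The forecaster reasoned that the lone pair on N4 would attack N5 in a single pericyclic event. It expected that six electrons would be in play. It argued that the lone pair should already lie ready toward the azide. It expected that a rotation about C6-N2 would be needed, at small cost. The aryl group should change little, and the trifluoromethoxy group should be a near wash. On the energy of the whole step, the forecaster reasoned that making the tetrazole ring should release energy. It assumed that the azide would give up some stabilisation of its own. The forecaster guessed one figure for the barrier and one for the reaction energy.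

So how high is the barrier? First, fix your terms: unless something else is named, an energy here is an electronic energy at ωB97M-V/def2-TZVP on geometries from B3LYP-D3(BJ)/def2-SVP in the gas phase, and a barrier is counted from the reactant at its lowest located minimum. The calculation gives a barrier of 13.9 kcal/mol in electronic energy above the reactant at its lowest located minimum at ωB97M-V/def2-TZVP//B3LYP-D3(BJ)/def2-SVP in the gas phase. The blind forecast of 17.0 kcal/mol for the barrier in electronic energy above the reactant at its lowest located minimum at ωB97M-V/def2-TZVP//B3LYP-D3(BJ)/def2-SVP in the gas phase lies 3.1 kcal/mol over the calculated value.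

From where do you count? This step starts from one molecule, with one structure on the left. A second zero exists at the start of the path, and the count from it yields a barrier of 13.8 kcal/mol in electronic energy above the minimum at the reactant end of the path at ωB97M-V/def2-TZVP//B3LYP-D3(BJ)/def2-SVP in the gas phase.

Now keep the geometries and change the method. With the saddle point and the minima on both sides kept as optimised at B3LYP-D3(BJ)/def2-SVP, the barrier in electronic energy above the reactant at its lowest located minimum in the gas phase comes to 13.0 kcal/mol at B3LYP-D3(BJ)/def2-SVP, 15.7 kcal/mol at M06-2X/6-311+G(d,p), 13.9 kcal/mol at PBE0-D3(BJ)/def2-TZVP, 14.3 kcal/mol at ωB97X-D/def2-SVP and 13.9 kcal/mol at ωB97M-V/def2-TZVP. Take the methods one at a time, and begin with the first of them. Going from B3LYP-D3(BJ)/def2-SVP to M06-2X/6-311+G(d,p)//B3LYP-D3(BJ)/def2-SVP, in electronic energy in the gas phase, raises the barrier, counted from the reactant at its lowest located minimum, by 2.7 kcal/mol. Next comes the method with the small basis. Going from B3LYP-D3(BJ)/def2-SVP to ωB97X-D/def2-SVP//B3LYP-D3(BJ)/def2-SVP, in electronic energy in the gas phase, raises the barrier, counted from the reactant at its lowest located minimum, by 1.3 kcal/mol. One method remains. Going from B3LYP-D3(BJ)/def2-SVP to PBE0-D3(BJ)/def2-TZVP//B3LYP-D3(BJ)/def2-SVP, in electronic energy in the gas phase, moves the barrier, counted from the reactant at its lowest located minimum, by 0.9 kcal/mol, which counts as about the same.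

Where does the step lead?

The step has a reaction energy of -23.3 kcal/mol in electronic energy between the minima at the two ends of the path at ωB97M-V/def2-TZVP//B3LYP-D3(BJ)/def2-SVP in the gas phase. It also has a reaction energy of -17.9 kcal/mol in electronic energy between the minima at the two ends of the path at B3LYP-D3(BJ)/def2-SVP in the gas phase. Its two sides give a reaction energy of -23.1 kcal/mol in electronic energy between the separate, relaxed molecules of the two sides at ωB97M-V/def2-TZVP//B3LYP-D3(BJ)/def2-SVP in the gas phase. The blind forecast of -15.0 kcal/mol for the reaction energy in electronic energy between the separate, relaxed molecules of the two sides at ωB97M-V/def2-TZVP//B3LYP-D3(BJ)/def2-SVP in the gas phase lies 8.1 kcal/mol over the calculated value.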